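What barrier, what lengths of the two breaking bonds and what position of the saddle point belong to the step `C[C:8](=O)[O:1][N-:4][C:9](=[O:6])[CH2:3]c1ccc(C#N)cc1>>C[C:8](=O)[O-:1].N#Cc1ccc([CH2:3][N:4]=[C:9]=[O:6])cc1`?

Seeing the structures, the forecaster reasoned that the acetate group on O1 should be a good leaving group. It reasoned that the negative charge on N4 would supply the push and prime the N4-O1 bond to break. The forecaster pictured an electron-deficient centre developing at N4 as O1 departed. It argued that C3 should then migrate from C9 to N4 in the same motion. The forecaster thought that a benzylic carbon should migrate reasonably well, since the aryl ring could stabilise partial positive character at C3. It expected the para cyano group on the ring to weaken that help slightly. The forecaster assumed that the polar continuum would help to disperse the negative charge departing on O1. The forecaster concluded that the good leaving group and the anionic nitrogen would outweigh the cyano group when it guessed a figure for the barrier.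

For the transition state the forecaster expected the N4-O1 bond to be substantially stretched but short of full cleavage. It expected the C3-C9 bond to be stretched to a similar extent. The forecaster reasoned that the charge would still lie largely in the nitrogen-oxygen region and not yet on acetate. It concluded that the transition state should be central.

The step drawn here, read from left to right, is a Lossen rearrangement of an O-acyl hydroxamate anion to an isocyanate and a carboxylate ion.

The drawn anion carries its negative charge on N4, which is bonded to C9 and to O1. O1 carries the acetyl group through C8. C9 carries O6 and C3, the methylene carbon that links C9 to the ring bearing the cyano group. Three bonds are at stake: C3-N4 forms, while C3-C9 and N4-O1 break. C9-N4 rises to a double bond, and C9 ends as the central carbon of the isocyanate, doubly bonded to N4 and O6. The products are the carboxylate ion `CC(=O)[O-]` and the isocyanate `N#Cc1ccc(CN=C=O)cc1`.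

The opening question is the height of the climb. Energies are given in electronic energy at ωB97M-V/def2-TZVP//B3LYP-D3(BJ)/ma-def2-SVP (with p functions on hydrogen) in a conductor-like polarizable continuum model of water, unless something else is named, and a barrier is counted from the reactant at its lowest located minimum; the geometries were optimised in that medium too. Keeping the structures of the saddle point and of the minima on both sides as B3LYP-D3(BJ)/ma-def2-SVP (with p functions on hydrogen) gave them, the barrier in electronic energy above the reactant at its lowest located minimum in a conductor-like polarizable continuum model of water is 27.3 kcal/mol at B3LYP-D3(BJ)/ma-def2-SVP (with p functions on hydrogen), 24.1 kcal/mol at B3LYP-D3(BJ)/def2-TZVP, 29.4 kcal/mol at PBE0-D3(BJ)/def2-TZVP, 30.7 kcal/mol at ωB97X-D/def2-TZVP and 31.6 kcal/mol at ωB97M-V/def2-TZVP. The blind forecast of 22.0 kcal/mol for the barrier in electronic energy above the reactant at its lowest located minimum at ωB97M-V/def2-TZVP//B3LYP-D3(BJ)/ma-def2-SVP (with p functions on hydrogen) in a conductor-like polarizable continuum model of water was 9.6 kcal/mol too low. The balance of the whole step comes out as a -21.7 kcal/mol reaction energy in electronic energy between the separate, relaxed molecules of the two sides at ωB97M-V/def2-TZVP//B3LYP-D3(BJ)/ma-def2-SVP (with p functions on hydrogen) in a conductor-like polarizable continuum model of water.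

Next comes the geometry of the saddle point. The C3-C9 bond starts from a C3-C9 distance of 1.54 Å at the reactant end of the path and reaches a C3-C9 distance of 1.79 Å at the transition state. The forecast of 1.95 Å for C3-C9 was 0.16 Å too long. The N4-O1 bond starts from an N4-O1 distance of 1.45 Å at the reactant end of the path and reaches an N4-O1 distance of 2.16 Å at the transition state. The forecast of 1.95 Å for N4-O1 was 0.21 Å too short. The remaining bond, C3-N4, has a C3-N4 distance of 2.09 Å and a C3-N4 distance of 1.45 Å at the product end of the path.

The position of the saddle point is read from bond orders, and the bond orders are of Wiberg's kind, in the IAO basis and the charges are IAO charges, at B3LYP-D3(BJ)/ma-def2-SVP (with p functions on hydrogen). The optimised structure has a bond order of 0.28 for C3-N4 at the transition state, a bond order of 0.51 for C3-C9 and a bond order of 0.25 for N4-O1. Along the path the bonds change in one stage. C3-N4 has made 28% of its change in bond order at the transition state, C3-C9 has made 46% of its change in bond order and N4-O1 has made 72% of its change in bond order. N4-O1 is further along than C3-N4 at the transition state and N4-O1 is further along than C3-C9 at the transition state. The calculation assigns the step a synchronicity of 0.76 at the transition state. The three forming and breaking bonds have made 49% of their change in bond order on average at the transition state. The blind forecast that the transition state would be central holds: the saddle point is central.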